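Let us draw the two molecules side by side and look at them before anything else: `C[C:9]#[N+:4][CH2-:6].C[C:5]#[C:3]C1CCCC1>>C[C:9]1=[N:4][CH2:6][C:3](C2CCCC2)=[C:5]1C`. On the left, C9 carries a methyl group and is triple-bonded to N4, and N4 is bonded to the methylene end C6. The second molecule is an alkyne, with a methyl group on C5 and a cyclopentyl group on C3, and neither alkyne carbon has a hydrogen.

The step drawn here, read from left to right, is a 1,3-dipolar cycloaddition of a nitrile ylide to an alkyne. To keep our names straight, partner A is `[CH2-:6][N+:4]#[C:9]C`, which bears N4, C6 and C9, and partner B is `C[C:5]#[C:3]C1CCCC1`, which bears C3 and C5.

Now we ask which bonds have to change. Reading across the arrow, C9-C5 forms and C6-C3 forms, and these two new bonds close a ring through N4. The drawn product holds a five-membered ring with one nitrogen in it. The triple bonds C9-N4 and C5-C3 each drop to a double bond, and C5 and C3 keep their methyl and cyclopentyl groups. Before we go further, we fix one convention on the board: by bond order is meant the Wiberg bond order in the IAO basis, by charge the IAO charge, at B3LYP-D3(BJ)/def2-SVP.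

What should we look for from the structures alone? The forecaster reasoned that the alkyl groups alone on partner B would make it a poor acceptor. It expected the cost above the complex to come from bending the linear dipole and the alkyne toward the ring. The forecaster reasoned that C6 would be the most nucleophilic atom, which is probably mistaken, since in a simple nitrile ylide that is usually the nitrile carbon, here C9. The forecaster thought the methylene end unhindered, and it expected C6-C3 to run ahead in spite of the cyclopentyl group on C3. The forecaster expected C9 to stay nearly linear, and it expected C9-C5 to lag, with the methyl group on C5 adding some resistance. One would thus expect C6-C3 to be clearly the shorter of the two bonds and the one further along in bond order.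

Now we go to the saddle point and ask how long the two forming bonds are. The optimised structure has 2.47 Å for C9-C5 and 2.49 Å for C6-C3 at the transition state. The forecast of 2.50 Å for C9-C5 came out 0.03 Å too long, which counts as a hit. For the methylene end, the forecast of 2.20 Å for C6-C3 came out 0.29 Å too short. To see what these distances are heading for, we write down a C9-C5 distance of 1.49 Å at the product end of the path and a C6-C3 distance of 1.51 Å.

Back at the saddle point, how far has each bond come? We find a C9-C5 bond order of 0.19 at the transition state and a C6-C3 bond order of 0.20. In the old framework of the two partners we find a C5-C3 bond order of 2.58 and a C6-N4 bond order of 1.46. Put on a common scale, on average the two forming bonds stand at 19% of their change in bond order, and this is an early transition state. The blind forecast that C6-C3 would be further along than C9-C5 at the transition state does not hold: at the transition state, C6-C3 and C9-C5 are about equally far along. Along the path the bonds change in one stage.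

What does the motion across the saddle look like? The structure has a single imaginary frequency of 325i cm-1, and of the stretching of the two forming bonds in the imaginary mode, C6-C3 makes up 65%. Where does charge go between the two partners at this point? Partner A has given up 0.10 e of charge at the transition state, and partner B has taken up 0.10 e of charge at the transition state.

That leaves the climb itself, and we need our terms for energies on the board. What follows is free energy (low modes after Grimme, 1 M) at ωB97M-V/def2-TZVP on geometries from B3LYP-D3(BJ)/def2-SVP in the gas phase wherever nothing else is named, with each barrier counted from the complex of the two partners. For this step the calculation gives a barrier of 15.9 kcal/mol in free energy (low modes after Grimme, 1 M) above the complex of the two partners at ωB97M-V/def2-TZVP//B3LYP-D3(BJ)/def2-SVP in the gas phase. The blind forecast of 16.0 kcal/mol for the barrier in free energy (low modes after Grimme, 1 M) above the complex of the two partners at ωB97M-V/def2-TZVP//B3LYP-D3(BJ)/def2-SVP in the gas phase came out 0.1 kcal/mol too high, which counts as a hit. Where does the step end? The whole step comes to a reaction energy of -81.5 kcal/mol in free energy (low modes after Grimme, 1 M) between the minima at the two ends of the path at ωB97M-V/def2-TZVP//B3LYP-D3(BJ)/def2-SVP in the gas phase.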